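Bonds to make and break, read from `N#CC[C:6]#[N+:4][S-:5].C/[N:1]=[CH:7]/CCC#N>>C[N:1]1[S:5][N:4]=[C:6](CC#N)[C@@H:7]1CCC#N`: C6-C7 and S5-N1 are made, and no pair of atoms comes apart. As drawn, from left to right, this step is a 1,3-dipolar cycloaddition of a nitrile sulfide to an imine. This way round is one of two ways in which these two partners could add; calculation alone does not settle which way such partners take in an experiment. The left-hand partner, the nitrile sulfide, has an open chain of three reacting atoms, C6, N4 and S5, with a triple bond between C6 and N4, a formal positive charge on N4 and a formal negative charge on S5. C6 carries a cyanomethyl group. The other partner is the imine: N1 bears a methyl group, and C7 bears one hydrogen and a two-carbon chain ending in a cyano group. The right-hand side is one molecule, a ring of five atoms in the order N1, S5, N4, C6, C7, and it carries no formal charges. C6-N4 is drawn there as a double bond, and C7-N1 drops to a single bond. N1 now has three single bonds, to its methyl group, S5 and C7. C7 has four different neighbours, namely N1, C6, its hydrogen and the chain, and the drawing gives it one fixed configuration. Each reaction energy is taken between the separate, relaxed molecules of the two sides; both levels are run on one set of geometries, from B3LYP-D3(BJ)/def2-SVP; all energies are electronic energies in the gas phase. At B3LYP-D3(BJ)/def2-SVP this step's reaction energy is -34.9 kcal/mol; at B3LYP-D3(BJ)/def2-TZVP it is -33.5 kcal/mol, a shift of +1.4 kcal/mol. Among the 69 steps counted for this class, the shift has a median of +5.1 kcal/mol, eight of ten from +3.6 kcal/mol to +6.6 kcal/mol; not among those counted, this step lies under that span. For a further step of this class, its reaction energy at B3LYP-D3(BJ)/def2-SVP plus 5.1 kcal/mol stands for the one at B3LYP-D3(BJ)/def2-TZVP, give or take 1.5 kcal/mol, as far as that span reaches from the median; it is the shift's spread that the margin measures: how near either level comes to the true value is another matter. Worked on this step, -34.9 kcal/mol plus 5.1 kcal/mol makes -29.8 kcal/mol, where B3LYP-D3(BJ)/def2-TZVP gives -33.5 kcal/mol; 3.7 kcal/mol apart, outside the margin. B3LYP-D3(BJ)/def2-TZVP puts this step's reaction energy too high: on the same geometries ωB97M-V/def2-TZVP gives -44.4 kcal/mol.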